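What is the barrier of the step below, how long are its two new bonds at the transition state, and what does that transition state look like?

The forecaster saw the structures and the bonds that change, and it saw no number of the calculation. The step as drawn is `C/[N+:2]([CH2-:6])=[CH:1]/C.C1CC1[C:4]#[CH:9]>>C[N:2]1[CH2:6][C:4](C2CC2)=[CH:9][C@H:1]1C`. As drawn, from left to right, this step is a 1,3-dipolar cycloaddition of an azomethine ylide to an alkyne. Partner A is `[CH2-:6]/[N+:2](C)=[CH:1]\C`, which bears C1, N2 and C6, and partner B is `[CH:9]#[C:4]C1CC1`, which bears C4 and C9.

The drawing gives the following. N2 carries a methyl group and a formal positive charge, and C6 is a methylene end with a formal negative charge. C1 carries one hydrogen and a methyl group. In partner B, C4 carries the cyclopropyl ring and C9 carries one hydrogen. The two new bonds are C1-C9 and C6-C4. The product holds a five-membered ring with N2 in it and a double bond between C4 and C9.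

The forecaster judged partner A to be unstabilized, with no electron-withdrawing group on either end. It reasoned that such a partner would lie high in energy and be very reactive. The forecaster judged partner B to be essentially unactivated. The filled orbital of partner A and the empty orbital of partner B would then dominate the interaction, and that pairing should give a low barrier. The forecaster expected a strongly exothermic step, so the transition state should come early, with the new bonds still long. For the two new bonds, the forecaster expected C1-C9 to be the shorter and the more advanced. It reasoned that the terminal carbon C9 would carry the larger empty-orbital coefficient, and that the methyl group on C1 would raise the filled-orbital density there, though this second premise is probably mistaken, as the methyl group tends to push that density toward the other end, C6. It expected C6-C4 to trail because the cyclopropyl group on C4 would shield that carbon and donate electron density.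

Now the calculation. Here the level is ωB97M-V/def2-TZVP//B3LYP-D3(BJ)/def2-SVP in the gas phase, energies are told in electronic energy and a barrier is measured from the complex of the two partners, save where something else is named.

How high is the climb? Level after level on the same structures (the saddle point and the minima on both sides, from B3LYP-D3(BJ)/def2-SVP), the barrier in electronic energy above the complex of the two partners in the gas phase reads 5.6 kcal/mol at B3LYP-D3(BJ)/def2-SVP, 4.8 kcal/mol at B3LYP-D3(BJ)/6-31G(d), 7.0 kcal/mol at M06-2X/6-311+G(d,p), 8.8 kcal/mol at ωB97X-D/def2-TZVP and 7.0 kcal/mol at ωB97M-V/def2-TZVP. The blind forecast of 11.0 kcal/mol for the barrier in electronic energy above the complex of the two partners at ωB97M-V/def2-TZVP//B3LYP-D3(BJ)/def2-SVP in the gas phase proved 4.0 kcal/mol too high. The whole step has a reaction energy that comes to -80.6 kcal/mol in electronic energy between the minima at the two ends of the path at ωB97M-V/def2-TZVP//B3LYP-D3(BJ)/def2-SVP in the gas phase.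

Next comes the geometry of the saddle point, where the reacting atoms form a ring of five atoms. The optimised structure has C1-C9 measuring 2.47 Å at the transition state. The forecast of 2.25 Å for C1-C9 proved 0.22 Å too short. The second new bond stands with C6-C4 measuring 2.49 Å. The forecast of 2.38 Å for C6-C4 proved 0.11 Å too short, which counts as a hit. For comparison, the path closes with C1-C9 measuring 1.51 Å at the product end of the path and C6-C4 measuring 1.51 Å.

What does it cost to reach that geometry? The electronic distortion energy of partner A at B3LYP-D3(BJ)/def2-SVP in the gas phase, 6.6 kcal/mol, and that of partner B, 7.3 kcal/mol, are about the same. Set against this cost is an electronic interaction energy of -13.4 kcal/mol between the two distorted partners at the transition state at B3LYP-D3(BJ)/def2-SVP in the gas phase.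

The orbitals come next. The gap from the HOMO of partner A to the LUMO of partner B at B3LYP-D3(BJ)/def2-SVP, 5.0 eV, is smaller than the gap from the HOMO of partner B to the LUMO of partner A at B3LYP-D3(BJ)/def2-SVP, 7.0 eV.

Then the electrons. Bond orders are Wiberg bond orders in the IAO basis and charges are IAO charges, at B3LYP-D3(BJ)/def2-SVP. Between the partners, partner A has given up 0.15 e of charge at the transition state, and partner B has taken up 0.15 e of charge at the transition state.

What remains is the look of the transition state. The two new bonds stand at a bond order of 0.22 for C1-C9 at the transition state and a bond order of 0.22 for C6-C4. The path runs in one stage, and along the path C1-C9 and C6-C4 change together. At the transition state, C1-C9 and C6-C4 are about equally far along. C1-C9 has made 21% of its change in bond order at the transition state, and C6-C4 has made 20% of its change in bond order. On average the two forming bonds stand at 21% of their change in bond order. The blind forecast that the transition state would be early holds: this is an early transition state.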